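Notes to self on one cycloaddition, starting from the drawings. The first molecule, `c1coc([C:6]([CH:5]=[CH2:1])=[O:4])c1`, is a vinyl ketone: the methylene end C1 is double-bonded to C5, C5 is bonded to the carbonyl carbon C6, and C6 carries O4 and a furan ring attached through the carbon next to the furan oxygen. The second molecule, `C1C[CH:2]=[CH:3]1`, is a four-membered carbocycle whose only double bond is C3-C2; both of these carbons carry one hydrogen and a ring methylene neighbour.

The product is `c1coc([C:6]2=[CH:5][CH2:1][C@H:3]3CC[C@H:2]3[O:4]2)c1`. Reading it against the starting materials: C1-C3 forms and O4-C2 forms. C5-C6 rises to a double bond. C1-C5 drops to a single bond, C6-O4 drops to a single bond, and C3-C2 drops to a single bond. The four-membered ring stays as drawn and ends up fused, through C3 and C2, to a new ring that contains O4. The furan is still on C6 and takes no part in the bond changes.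

At the saddle point the reacting atoms form a ring of six atoms, and the arrangement is endo. The saddle point and the minima on both sides were optimised at B3LYP-D3(BJ)/def2-SVP in the gas phase; every other level here is a single point on those structures.

Questions I want answered when I come back to this page. How high is the barrier at the level of the optimisation? What does each of the other two levels give for the same step? By how much does each differ from the starting value?

Convention for what comes next: energies are given in electronic energy at B3LYP-D3(BJ)/def2-SVP in the gas phase, unless something else is named, and a barrier is counted from the separated molecules.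

Barriers, going through the levels by name: keeping the structures of the saddle point and of the minima on both sides as B3LYP-D3(BJ)/def2-SVP gave them, the barrier in electronic energy above the separated molecules in the gas phase is 13.4 kcal/mol at B3LYP-D3(BJ)/def2-SVP, 16.8 kcal/mol at B3LYP-D3(BJ)/def2-TZVP and 20.0 kcal/mol at ωB97X-D/def2-TZVP.

Reaction energies get a paragraph to themselves. The optimisation level yields a reaction energy of -35.8 kcal/mol in electronic energy between the separate, relaxed molecules of the two sides at B3LYP-D3(BJ)/def2-SVP in the gas phase. Next in the list stands a reaction energy of -28.7 kcal/mol in electronic energy between the separate, relaxed molecules of the two sides at B3LYP-D3(BJ)/def2-TZVP//B3LYP-D3(BJ)/def2-SVP in the gas phase. The third entry is a reaction energy of -34.1 kcal/mol in electronic energy between the separate, relaxed molecules of the two sides at ωB97X-D/def2-TZVP//B3LYP-D3(BJ)/def2-SVP in the gas phase.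

Now the shifts, same order of levels. In electronic energy in the gas phase, the change from B3LYP-D3(BJ)/def2-SVP to B3LYP-D3(BJ)/def2-TZVP//B3LYP-D3(BJ)/def2-SVP raises the barrier, counted from the separated molecules, by 3.4 kcal/mol. In electronic energy in the gas phase, the change from B3LYP-D3(BJ)/def2-SVP to ωB97X-D/def2-TZVP//B3LYP-D3(BJ)/def2-SVP raises the barrier, counted from the separated molecules, by 6.6 kcal/mol.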